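`C[C:4](=[O:6])[C@H:3](C1OCCO1)[SiH:7](C)C`

Let us start at the board with what sits around the reacting atoms. C3 carries a hydrogen, a dioxolane ring and the silyl group, whose silicon is Si7. Si7 itself bears two methyl groups and a hydrogen. Next to C3 stands C4, which carries a methyl group and the carbonyl oxygen O6. The dioxolane ring has five atoms, two of them oxygen.

Let us write the whole reaction out: `C[C:4](=[O:6])[C@H:3](C1OCCO1)[SiH:7](C)C>>C/[C:4]([O:6][SiH:7](C)C)=[CH:3]\C1OCCO1`.

As drawn, from left to right, this step is a 1,3-shift of a silyl group from carbon to oxygen.

Reading across the arrow, Si7-O6 forms and Si7-C3 breaks. C3-C4 rises to a double bond and C4-O6 drops to a single bond. On the right, C3 keeps its dioxolane ring and C4 keeps its methyl group.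

What would one expect from these structures alone? The forecaster reasoned that silicon would readily expand its coordination. It reasoned that O6 would begin to bond to Si7 while Si7-C3 was still largely intact. The forecaster mistakenly pictured O6 and C3 in the two apical positions of a rough trigonal bipyramid around Si7; both are bonded to C4, so they cannot lie on opposite sides of the silicon. It reasoned that the electron pair left on C3 would then flow into C3-C4. Si7-O6 should therefore change before Si7-C3, and both changes should fall within one passage over a single saddle. The forecaster expected that saddle near the middle of the path. The forecaster reasoned that Si7-C3 would have to weaken at the saddle, and it judged the height of the barrier from that.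

Now we turn to the calculation. What follows is electronic energy at B3LYP-D3(BJ)/def2-SVP in the gas phase wherever nothing else is named, with each barrier counted from the minimum at the reactant end of the path. By bond order is meant the Wiberg bond order in the IAO basis, by charge the IAO charge.

How many stages does the path have? The blind forecast that the path would run in one stage holds: the path runs in one stage.

Where does the transition state lie? The transition state comes at 55% of the stretch of the path in which the bonds change. Si7 is the atom to watch there, with its two bonds to O6 and C3. 55% into the stretch of the path in which the bonds change, the electronic energy at B3LYP-D3(BJ)/def2-SVP in the gas phase stands at 30.2 kcal/mol above the minimum at the reactant end of the path; Si7-O6 is 1.96 Å long (bond order 0.44), Si7-C3 is 2.27 Å long (0.37). On the position of the saddle, the blind forecast that the transition state would be central holds: the two forming and breaking bonds have made 55% of their change in bond order at the transition state, on average: by that measure (under 40% early, over 60% late) it is central; where it lies on the way, in per cent of the stretch, is another measure.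

Do Si7-O6 and Si7-C3 change together or one after the other? Si7-O6 is half changed at 50% of the stretch of the path in which the bonds change. Si7-C3 is half changed at 53% of that stretch. As for the sequence, the blind forecast that Si7-O6 would change before Si7-C3 along the path stays open: the calculation does not settle it.

How high is the climb? The calculation returns a barrier of 27.4 kcal/mol in electronic energy above the minimum at the reactant end of the path at ωB97M-V/def2-TZVP//B3LYP-D3(BJ)/def2-SVP in the gas phase. Beside it we write a barrier of 30.2 kcal/mol in electronic energy above the minimum at the reactant end of the path at B3LYP-D3(BJ)/def2-SVP in the gas phase. The blind forecast of 31.0 kcal/mol for the barrier in electronic energy above the minimum at the reactant end of the path at B3LYP-D3(BJ)/def2-SVP in the gas phase was 0.8 kcal/mol too high, which counts as a hit.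

We stay with Si7 and its two bonds on the far side of the saddle. 99% into the stretch of the path in which the bonds change, the electronic energy at B3LYP-D3(BJ)/def2-SVP in the gas phase stands at 13.2 kcal/mol above the minimum at the reactant end of the path; Si7-O6 is 1.76 Å long (bond order 0.71), Si7-C3 is 2.71 Å long (0.04).

The point at 99% of that stretch is not the path's end: its energy stands 17.9 kcal/mol above the minimum at the product end of the path. The step comes out with a reaction energy of -4.7 kcal/mol in electronic energy between the minima at the two ends of the path at B3LYP-D3(BJ)/def2-SVP in the gas phase.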